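From `[c:7]1(S[C@H](C(O)=O)C)[cH:8][c:5](c(C[C@@]2([C@H](CC[C@]3([C@H]2CCC=C3C)C)C)C)cc1O)O.[CH3:4]>>C1[C@@H]2[C@@](C(C)=CC1)(CC[C@@H]([C@@]2(C)CC1C=C([C:7]([C@H:8]([C:5]=1O)[CH3:4])S[C@@H](C)C(=O)O)O)C)C` the forecaster reasoned that the new C8-C4 bond should turn C8 into a tetrahedral center. What happens here is an attack of a small carbon radical on a ring carbon of a six-membered aromatic ring. I keep the drawing in front of me. C8 carries a hydrogen in the reactant. C7 on one side of it carries the sulfur, and C5 on the other side carries a hydroxyl group. In the product C8 carries the hydrogen and the new methyl group, and C7-C8 and C8-C5 drop to single bonds.

Now I retrace the forecaster's argument. The forecaster reasoned from methyl radical addition to plain benzene. It expected the adduct to keep its unpaired electron spread over the ring. The forecaster reasoned that the spin would land on C7 and C5, next to the sulfur and the oxygen. Their lone pairs should stabilize it, and sulfur should be especially good at this. That should pull the barrier a little below the benzene value. The forecaster judged the methyl radical close to nucleophilic or neutral, so it expected no polar help from an electron-rich ring. The two flanking groups should add a slight hindrance, and the forecaster thought the terpenoid part too distant to matter. The forecaster concluded that the barrier should sit slightly below that of benzene. It expected an early transition state with the forming C8-C4 bond long.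

I turn to the calculation. The zero is the separated molecules, with gas-phase electronic energy. The origin of both energies and geometries is OrbMol v2, a neural network potential.

I ask how high the step climbs. The climb comes out as a 6.4 kcal/mol barrier. The blind forecast of 6.5 kcal/mol for the barrier proved 0.1 kcal/mol too high. Then I weigh the two sides against each other. The computation yields a -21.3 kcal/mol reaction energy, between the isolated, relaxed molecules of both sides. The barrier rests on one initial conformer.

Now the geometry. I begin with the two ring bonds at C8. I read a C7-C8 distance of 1.39 Å at the reactant end and a C8-C5 distance of 1.38 Å at the reactant end of the path. Next I note C7-C8 at 1.51 Å at the path's end, a C8-C5 distance of 1.50 Å in the path's last minimum and a C8-C4 distance of 1.55 Å at the end of the path. I set beside them a C7-C8 distance of 1.42 Å at the transition state and a C8-C5 distance of 1.41 Å in the transition state. That leaves the new bond itself. I write down a C8-C4 distance of 2.21 Å in the transition state. The forecast of 2.32 Å for C8-C4 came out 0.11 Å too long. The potential imitates ωB97M-V in def2-TZVPD. The energy of the separated reactants was raised by four tenths of a kcal/mol, a shift fitted to DFT on similar steps.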